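In `C[C@]1(C(F)(F)F)C[C@H:9]2[CH:5]=[N:4][C@@H:3]1[N:1]=[N:6]2` the two bridgehead carbons are C3 and C9, and each carries one hydrogen. C3 is bonded to N1, to N4 and to a quaternary ring carbon that bears a methyl group and a trifluoromethyl group. C9 is bonded to N6, to C5 and to a methylene carbon. Three bridges of two atoms each link C3 and C9: N1 and N6, joined by a double bond; N4 and C5, also joined by a double bond; and the quaternary carbon with the methylene carbon.

The step as drawn is `C[C@]1(C(F)(F)F)C[C@H:9]2[CH:5]=[N:4][C@@H:3]1[N:1]=[N:6]2>>C[C@]1(C(F)(F)F)C[CH:9]=[CH:5][N:4]=[CH:3]1.[N:6]#[N:1]`. Reading the two sides, C9-N6 and N1-C3 break, N1-N6 rises to a triple bond, and N1 and N6 leave as dinitrogen. In the ring that stays, C9-C5 rises to a double bond, C3-N4 rises to a double bond, and N4-C5 drops to a single bond. That ring, in `C[C@@]1(C(F)(F)F)[CH:3]=[N:4][CH:5]=[CH:9]C1`, has six atoms, and N4 is its one nitrogen.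

As drawn, from left to right, this step is a retro-Diels-Alder loss of dinitrogen from the bicyclic adduct of an azine and an alkene.

How high is the barrier to this change, and what is the reaction energy? The saddle point and the minima on both sides were optimised at B3LYP-D3(BJ)/def2-SVP, and each further level here is a single point on those geometries. The level is B3LYP-D3(BJ)/def2-SVP in the gas phase and the energies are given in electronic energy, unless something else is named; a barrier is counted from the reactant at its lowest located minimum. The calculation gives a barrier in electronic energy above the reactant at its lowest located minimum at B3LYP-D3(BJ)/def2-SVP in the gas phase that comes to 7.1 kcal/mol. Between the two sides stands a reaction energy in electronic energy between the separate, relaxed molecules of the two sides at B3LYP-D3(BJ)/def2-SVP in the gas phase that comes to -32.5 kcal/mol.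

What do other basis sets give? The next two levels differ from the geometry's own level in the basis set alone.

How high is the barrier at B3LYP-D3(BJ)/6-31G(d)? The saddle point comes with a barrier in electronic energy above the reactant at its lowest located minimum at B3LYP-D3(BJ)/6-31G(d)//B3LYP-D3(BJ)/def2-SVP in the gas phase that comes to 6.9 kcal/mol. For the whole step there is a reaction energy in electronic energy between the separate, relaxed molecules of the two sides at B3LYP-D3(BJ)/6-31G(d)//B3LYP-D3(BJ)/def2-SVP in the gas phase that comes to -30.5 kcal/mol. Going from B3LYP-D3(BJ)/def2-SVP to B3LYP-D3(BJ)/6-31G(d)//B3LYP-D3(BJ)/def2-SVP, in electronic energy in the gas phase, moves the barrier, counted from the reactant at its lowest located minimum, by 0.1 kcal/mol, which counts as about the same.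

And at B3LYP-D3(BJ)/def2-TZVP? This single point yields a barrier in electronic energy above the reactant at its lowest located minimum at B3LYP-D3(BJ)/def2-TZVP//B3LYP-D3(BJ)/def2-SVP in the gas phase that comes to 5.7 kcal/mol. The two sides are separated by a reaction energy in electronic energy between the separate, relaxed molecules of the two sides at B3LYP-D3(BJ)/def2-TZVP//B3LYP-D3(BJ)/def2-SVP in the gas phase that comes to -38.9 kcal/mol. Going from B3LYP-D3(BJ)/def2-SVP to B3LYP-D3(BJ)/def2-TZVP//B3LYP-D3(BJ)/def2-SVP, in electronic energy in the gas phase, lowers the barrier, counted from the reactant at its lowest located minimum, by 1.4 kcal/mol.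

The remaining three levels change the functional as well as the basis set.

What does M06-2X/6-311+G(d,p) give for the same saddle point? Its single point yields a barrier in electronic energy above the reactant at its lowest located minimum at M06-2X/6-311+G(d,p)//B3LYP-D3(BJ)/def2-SVP in the gas phase that comes to 9.2 kcal/mol. The step as a whole carries a reaction energy in electronic energy between the separate, relaxed molecules of the two sides at M06-2X/6-311+G(d,p)//B3LYP-D3(BJ)/def2-SVP in the gas phase that comes to -36.2 kcal/mol. Going from B3LYP-D3(BJ)/def2-SVP to M06-2X/6-311+G(d,p)//B3LYP-D3(BJ)/def2-SVP, in electronic energy in the gas phase, raises the barrier, counted from the reactant at its lowest located minimum, by 2.1 kcal/mol.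

What about PBE0-D3(BJ)/def2-TZVP? Here the step has a barrier in electronic energy above the reactant at its lowest located minimum at PBE0-D3(BJ)/def2-TZVP//B3LYP-D3(BJ)/def2-SVP in the gas phase that comes to 9.7 kcal/mol. Between the two sides stands a reaction energy in electronic energy between the separate, relaxed molecules of the two sides at PBE0-D3(BJ)/def2-TZVP//B3LYP-D3(BJ)/def2-SVP in the gas phase that comes to -28.7 kcal/mol. Going from B3LYP-D3(BJ)/def2-SVP to PBE0-D3(BJ)/def2-TZVP//B3LYP-D3(BJ)/def2-SVP, in electronic energy in the gas phase, raises the barrier, counted from the reactant at its lowest located minimum, by 2.6 kcal/mol.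

That leaves ωB97X-D/def2-TZVP: what barrier and what reaction energy does it give? The saddle point comes with a barrier in electronic energy above the reactant at its lowest located minimum at ωB97X-D/def2-TZVP//B3LYP-D3(BJ)/def2-SVP in the gas phase that comes to 10.6 kcal/mol. For the whole step there is a reaction energy in electronic energy between the separate, relaxed molecules of the two sides at ωB97X-D/def2-TZVP//B3LYP-D3(BJ)/def2-SVP in the gas phase that comes to -36.8 kcal/mol. Going from B3LYP-D3(BJ)/def2-SVP to ωB97X-D/def2-TZVP//B3LYP-D3(BJ)/def2-SVP, in electronic energy in the gas phase, raises the barrier, counted from the reactant at its lowest located minimum, by 3.5 kcal/mol.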